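`CC(C)/[CH:8]=[S+:6]/[O-:4].C[C:7](C)=[CH:1]C=O>>CC(C)[C@@H:8]1[S:6][O:4][C:7](C)(C)[C@H:1]1C=O`

`CC(C)/[CH:8]=[S+:6]/[O-:4].C[C:7](C)=[CH:1]CC#N>>CC(C)[C@@H:8]1[S:6][O:4][C:7](C)(C)[C@H:1]1CC#N`

One class holds both reactions shown: taken from left to right as drawn, either one is a 1,3-dipolar cycloaddition of a sulfine (a thiocarbonyl oxide) to an alkene.

The single change between the two reactions is the group on C1: a formyl group in the formyl member, a cyanomethyl group in the cyanomethyl member. The left-hand side of each holds two molecules. One is the sulfine, with S6 bonded to C8 and O4, a positive formal charge on S6 and a negative formal charge on O4. The other is an alkene whose double bond joins C1 to C7. The right-hand side of each is one molecule, with a ring of five atoms running C8, S6, O4, C7, C1. In both members, C8-C1 and O4-C7 are new bonds, C8-S6 drops to a single bond, C1-C7 drops to a single bond, and the formal charges on S6 and O4 are gone. The varied group stands directly on C1, an atom whose bonds change, on both sides of each reaction. In the formyl member the atom bonded to C1 is the carbonyl carbon, with its oxygen one bond beyond it. In the cyanomethyl member the atom bonded to C1 is a methylene carbon, with the cyano group one bond beyond it.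

A reaction energy is, for both members, the difference between the separate, relaxed molecules of the two sides, left-hand side subtracted from right-hand side; structures are not part of the comparison: reactants and products are the gas-phase ones in both media; only the medium changes; the reaction energies stay electronic and at B3LYP-D3(BJ)/def2-SVP; two reaction energies within 1.0 kcal/mol of each other are too close to call; otherwise the more negative one is named as the lower.

The reaction energies in the gas phase are -41.7 kcal/mol (the formyl member) and -46.7 kcal/mol (the cyanomethyl member); the two differ by 5.0 kcal/mol, with the cyanomethyl member the lower.

For the reaction energy in a conductor-like polarizable continuum model of toluene the calculation returns -39.9 kcal/mol for the formyl member and -44.8 kcal/mol for the cyanomethyl member: a difference of 4.9 kcal/mol, and the cyanomethyl member lies lower.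

The difference, the cyanomethyl member's reaction energy less the formyl member's, is what a formal exchange would cost or give: the cyanomethyl member's reaction forwards together with the formyl member's backwards.

The shifts from the gas phase to the conductor-like model of toluene are +1.8 kcal/mol (the formyl member) and +1.9 kcal/mol (the cyanomethyl member); the difference was -5.0 kcal/mol and becomes -4.9 kcal/mol: a change of 0.1 kcal/mol.

From 376 reactions of this class 480 pairs were formed and counted: 0.3 kcal/mol is the median size of a difference's change, 1.8 kcal/mol that of a reaction energy's shift; in eight pairs out of ten the change is 0.5 kcal/mol or less; for the 374 pairs that can be ranked in the gas phase, the ranking in the conductor-like model of toluene is the same in 364, reversed in none and too close to call in 10; this pair is part of that count.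

For a pair of the class that was not counted, take the difference as it stands in the gas phase and use that value in the conductor-like model of toluene: eight pairs out of ten stay within 0.5 kcal/mol; in 364 of the 374 ranked pairs the lower member stays the same; the 0.3 kcal/mol of a difference compares with 1.8 kcal/mol for a reaction energy on its own: at least double; the 0.5 kcal/mol reflects how the differences scatter, not how accurate the continuum model is.

In this pair the difference changes by 0.1 kcal/mol, within the rule's 0.5 kcal/mol; the ranking is the same both times: the cyanomethyl member lies lower in the gas phase and in the conductor-like model of toluene.

How often such an estimate holds was counted on some computed cases of the class; for further cases it may hold less often.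

A basis as small as def2-SVP describes oxidised sulfur poorly. B3LYP-D3(BJ)/def2-SVP puts the gas-phase reaction energies too low: on the same geometries ωB97M-V/def2-TZVP gives -35.7 kcal/mol for the formyl member and -38.8 kcal/mol for the cyanomethyl member.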